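`Fc1ccccc1[C:7]#[N+:3][S-:8].C1CC1[C:1]#[CH:5]>>Fc1ccccc1-[c:7]1[n:3][s:8][cH:5][c:1]1C1CC1`

`c1ccc([C:7]#[N+:3][S-:8])cc1.C1CC1[C:1]#[CH:5]>>c1ccc(-[c:7]2[n:3][s:8][cH:5][c:1]2C2CC2)cc1`

The two reactions shown share their class: either one, taken from left to right as drawn, is a 1,3-dipolar cycloaddition of a nitrile sulfide to an alkyne.

The single change between the two structures is one fluorine: the 2-fluorophenyl member has it on the aryl ring, on the carbon next to the ring carbon bonded to C7, and the phenyl member has a hydrogen at that spot. On the left-hand side of each member stand two separate molecules. One is the nitrile sulfide, a chain of C7, N3 and S8 with the aryl group on C7, a triple bond C7-N3, a formal plus on N3 and a formal minus on S8. The other is the alkyne, with C1 carrying the cyclopropyl ring and C5 carrying a hydrogen at the end of the triple bond. On the right-hand side stands a single molecule, built around a five-membered ring of C7, N3, S8, C5 and C1. Two bonds form, C7-C1 and S8-C5. No bond breaks. The triple bonds C7-N3 and C1-C5 each drop to a double bond, and the formal charges on N3 and S8 are gone. The aryl group stands directly on C7 on both sides, and C7 is an atom whose bonds change. The fluorine sits further off, on that neighbouring ring carbon, on both sides.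

The same structures, those optimised at B3LYP-D3(BJ)/def2-SVP, are used at both levels; a reaction energy is, for both members, the difference between the separate, relaxed molecules of the two sides, left-hand side subtracted from right-hand side; which member has the lower, that is the more negative, reaction energy is said only for differences above 1.0 kcal/mol; the reaction energies compared are electronic ones, for the gas phase.

The 2-fluorophenyl member's reaction energy at M06-2X/def2-TZVP amounts to -78.8 kcal/mol, the phenyl member's to -77.6 kcal/mol, so that the 2-fluorophenyl member lies 1.2 kcal/mol lower.

At ωB97M-V/def2-TZVP the 2-fluorophenyl member shows a reaction energy of -86.2 kcal/mol, the phenyl member one of -84.6 kcal/mol; the two differ by 1.6 kcal/mol, with the 2-fluorophenyl member the lower.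

Subtracting the 2-fluorophenyl member's reaction energy from the phenyl member's gives the energy of a formal exchange: the phenyl member's reaction forwards, the 2-fluorophenyl member's backwards.

The shifts from M06-2X/def2-TZVP to ωB97M-V/def2-TZVP are -7.4 kcal/mol (the 2-fluorophenyl member) and -7.0 kcal/mol (the phenyl member); that takes the difference from +1.2 kcal/mol to +1.6 kcal/mol: a change of 0.4 kcal/mol.

In this class, where 434 pairs of 325 reactions are counted, 0.2 kcal/mol is the median size of a difference's change, 7.1 kcal/mol that of a reaction energy's shift; in eight pairs out of ten the change is 0.6 kcal/mol or less; a lower member can be named at M06-2X/def2-TZVP in 235 pairs: at ωB97M-V/def2-TZVP the same member is lower in 222, the other in none, and the call is too close in 13; this pair is one of the pairs counted for the class.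

Looking ahead to the next pair of this class, no correction is applied: the difference at M06-2X/def2-TZVP is taken over at ωB97M-V/def2-TZVP, and eight times out of ten that misses by 0.6 kcal/mol or less; the ranking is kept in 222 of 235 ranked pairs; single reaction energies are shifted at least twice as much, 7.1 kcal/mol against 0.2 kcal/mol in the median; whether either level is right in itself, these counts do not say.

This pair: a change of 0.4 kcal/mol in the difference, within the 0.6 kcal/mol that covers eight pairs in ten; the ranking is the same both times: the 2-fluorophenyl member lies lower at M06-2X/def2-TZVP and at ωB97M-V/def2-TZVP.

How often such an estimate holds was counted on some computed cases of the class; for further cases it may hold less often.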